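What did the forecaster have before it, and what did it lack? It had the two drawn structures, `C[C:5](C)([CH2:3]N)[C:2](=[O:7])O` and `CC1(C)OC1(O)CN`, the list of bonds that change, and the level and medium of the calculation to come. It had no energy, no length and no bond order.

The drawings themselves tell this much. In the reactant the quaternary carbon C5 carries two methyl groups, the carboxyl carbon C2 and the aminomethyl carbon C3. In the product C3 sits on C2, and C5, O7 and C2 make up a ring of three atoms. C5-C3 breaks. C3-C2 forms, and C5-O7 forms as well. C2-O7 drops to a single bond. The labelled reaction is `C[C:5](C)([C:2](O)=[O:7])[CH2:3]N>>C[C:5]1(C)[O:7][C:2]1(O)[CH2:3]N`.

From here on came the reasoning without numbers. The forecaster reasoned that a strong carbonyl double bond would be traded for a weaker ring bond between carbon and oxygen, so that the product should lie high above the reactant. It mistakenly thought that the amino group on the migrating primary carbon could do little for that carbon, though the nitrogen lone pair can strongly stabilise cationic or radical character there, and it thought that the two methyl groups on C5 would help the migration origin only mildly. The forecaster concluded that no easy route was on offer and that the barrier should be that of a skeletal rearrangement of a neutral closed-shell molecule. The forecaster inferred that the saddle point should look like the product. C3-C2 was expected to be closing in already, and C5-C3 was expected to be stretched past a normal single bond.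

Which question comes up before any energy? The geometry at the saddle point. How long was the breaking bond to begin with? The optimised structures have C5-C3 measuring 1.57 Å at the reactant end of the path and then C5-C3 measuring 2.46 Å at the transition state. On this distance, the forecast of 2.15 Å for C5-C3 is 0.31 Å shorter than the calculated value.

How close has the migrating carbon come to its new partner? The saddle point shows C3-C2 measuring 1.61 Å, against C3-C2 measuring 1.52 Å at the product end of the path. The blind forecast of 1.95 Å for C3-C2 at the transition state is 0.34 Å longer than the calculated value.

And the oxygen? The calculation finds C5-O7 measuring 2.33 Å, to be set beside C5-O7 measuring 1.46 Å at the product end of the path.

Lengths alone do not tell how far each bond has changed, and for that a convention has to be named: charges are IAO charges and bond orders are Wiberg bond orders in the IAO basis, at B3LYP-D3(BJ)/def2-SVP. By this count C5-C3 stands at 94% of its change in bond order at the transition state, and C3-C2 stands at 84% of its change in bond order. For the ring closure, C5-O7 stands at 13% of its change in bond order. As to the sequence, along the path C5-O7 lags behind C3-C2, and along the path C5-O7 lags behind C5-C3. Over the set, the three forming and breaking bonds have made 64% of their change in bond order on average at the transition state. Where on the path does that put the saddle point? The blind forecast that the transition state would be late holds: this is a late transition state.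

Is this structure a proper saddle point, and what moves in it? It has a single imaginary frequency of 476i cm-1, and of the stretching of the three forming and breaking bonds in the imaginary mode, C3-C2 makes up 61%.

What remains is the height of the climb, and an energy needs its terms fixed beforehand: unless something else is named, an energy here is an electronic energy at ωB97M-V/def2-TZVP on geometries from B3LYP-D3(BJ)/def2-SVP in the gas phase, and a barrier is counted from the minimum at the reactant end of the path. The two ends of the path are separated by a 35.4 kcal/mol reaction energy in electronic energy between the minima at the two ends of the path at ωB97M-V/def2-TZVP//B3LYP-D3(BJ)/def2-SVP in the gas phase. For the climb itself the computation yields a barrier in electronic energy above the minimum at the reactant end of the path at ωB97M-V/def2-TZVP//B3LYP-D3(BJ)/def2-SVP in the gas phase that comes to 83.1 kcal/mol. Regarding that height, the blind forecast of 68.0 kcal/mol for the barrier in electronic energy above the minimum at the reactant end of the path at ωB97M-V/def2-TZVP//B3LYP-D3(BJ)/def2-SVP in the gas phase lies 15.1 kcal/mol under the calculated value.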